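`COC(=O)[C:2]1=[C:9](C=O)[C@@H:4]2O[C@H:1]1[CH:3]=[CH:7]2`

C4-C7 and C1-C3 are the two bonds to break in `COC(=O)[C:2]1=[C:9](C=O)[C@@H:4]2O[C@H:1]1[CH:3]=[CH:7]2>>COC(=O)[c:2]1[c:9](C=O)[cH:4]o[cH:1]1.[CH:7]#[CH:3]`.

The step drawn here, read from left to right, is a retro-Diels-Alder loss of an alkyne from a 7-oxanorbornadiene to a furan.

What stands on the left? It is one bicyclic molecule, `COC(=O)[C:2]1=[C:9](C=O)[C@H:4]2[CH:7]=[CH:3][C@@H:1]1O2`, with C1 and C4 as its bridgeheads. Three bridges join them: the oxygen, the pair C2 and C9 with a double bond drawn between them, and the pair C3 and C7 with a double bond drawn between them.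

What stands on the right? There are two molecules. The furan `COC(=O)c1cocc1C=O` has a five-membered ring of four carbons and one oxygen, and the alkyne `C#C` has two carbons and two hydrogens.

Which bonds are gone, and which are new? C4-C7 breaks and C1-C3 breaks, and C3 and C7 depart as the alkyne. No bond joins two atoms that were apart on the left. Between C3 and C7, the drawing shows a triple bond on the right. Drawn with alternating bonds in the furan, C4-C9 rises to a double bond, C2-C1 rises to a double bond, and C9-C2 drops to a single bond.

What sits at the reacting atoms? C2 carries the methyl ester group and C9 the formyl group. C1 and C4 each carry one hydrogen and the oxygen, and C3 and C7 carry one hydrogen each.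

The geometries come from B3LYP-D3(BJ)/def2-SVP and stay the same at both levels; reaction energies are differences between the separate, relaxed molecules of the two sides; all energies are electronic energies in the gas phase. At B3LYP/def2-SVP this step's reaction energy is 9.8 kcal/mol; at B3LYP-D3(BJ)/def2-SVP it is 15.5 kcal/mol, a shift of +5.7 kcal/mol. For this class (242 counted steps), shifts run from +5.5 kcal/mol to +10.2 kcal/mol in eight cases of ten, with a median of +7.0 kcal/mol; among those counted, this step lies inside that span. For a further step in this class, add 7.0 kcal/mol to its reaction energy at B3LYP/def2-SVP to estimate the one at B3LYP-D3(BJ)/def2-SVP, allowing 3.2 kcal/mol (how far that span reaches from its median); such a margin covers the move from one level to the other and says nothing of the error left at the second. Applied to this step, the rule turns 9.8 kcal/mol into 16.8 kcal/mol (plus 7.0 kcal/mol), where B3LYP-D3(BJ)/def2-SVP gives 15.5 kcal/mol; the difference, 1.3 kcal/mol, is inside the margin.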